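Study notes on one step, beginning with the drawing: `c12ccccc1C(=O)C(=C(C2=O)O)CCC(C)(C)[OH:4].[C:1]([n+:10]1ccc(cc1)N1CCCC1)(=O)C(C)C.CC(C)[C:7](=[O:9])[O-:2]>>CC([C:1]([O:4]C(C)(CCC1C(=O)c2c(C(C=1O)=O)cccc2)C)=O)C.CC(C)[C:7]([OH:2])=[O:9].[n:10]1ccc(cc1)N1CCCC1`.

The change drawn is an acyl transfer from an acyl pyridinium ion to an alcohol, with a carboxylate taking the proton.

Reading the structures. The substrate carries its hydroxyl group, O4 with H4, on a carbon bearing two methyl groups. A two-carbon chain joins that carbon to a six-membered ring with two carbonyl groups and a ring hydroxyl group, fused to a benzene ring. In the isobutyryl pyrrolidinopyridinium, C1 is the carbonyl carbon of the isobutyryl group. It is bonded to N10, the ring nitrogen, which bears the formal positive charge. In the isobutyrate, C7 is bonded to O9 and O2, and O2 bears the formal negative charge. As drawn, O4-C1 is a new bond and C1-N10 breaks, while O4-H4 breaks and H4-O2 forms. In the products, O4 belongs to an ester group, the former H4 sits on O2, and N10 is a neutral ring nitrogen.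

The forecaster was shown the structures, the bonds that change, the method and what was asked, and no number. The forecaster reasoned that O4 would attack C1 while O2 acted as a base on H4. The forecaster pictured the reactant as a tightly bound ion pair. It reasoned that reaching the saddle point would cost some of that electrostatic stabilisation. The forecaster thought the tertiary centre and the isopropyl group should raise the barrier. Against this, it expected a highly electrophilic acyl carbon and a very strong base in the gas phase. From these points the forecaster guessed a value for the barrier. The forecaster reasoned that C1-N10 was weak in the reactant, so it should stretch clearly past its normal length short of breaking. It expected the strongly basic carboxylate to make deprotonation run in step with attack. The forecaster thought O4-H4 should therefore be clearly stretched, with H4 shared.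

On to the calculation.

The neural network potential OrbMol v2 supplied both geometries and energies. The potential imitates ωB97M-V/def2-TZVPD. Electronic energies were corrected by a small network trained on related steps at the potential's target DFT level.

Barriers are counted from the minimum on the reactant side, as gas-phase electronic energy; in that minimum the molecules lie together as one complex.

For the overall balance, this step shows an energy of reaction of -6.8 kcal/mol from one end of the path to the other, where the products remain together as one complex.

The step needs a 25.3 kcal/mol barrier. The start is one located arrangement of the partners, in one conformer, which need not be the lowest.

The blind guess of 13.0 kcal/mol for the barrier lies 12.3 kcal/mol under the calculated value.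

Now the bonds themselves. GFN2-xTB supplied the Wiberg bond orders. Around C1 there is O4-C1 with a bond order of 0.54 in the transition structure, along with C1-N10 with a bond order of 0.73. Around H4 there is O4-H4 with a bond order of 0.32, along with H4-O2 with a bond order of 0.50. The carboxylate carbon has C7-O2 with a bond order of 1.29, along with C7-O9 with a bond order of 1.62.

Lengths next. For the new ester bond, the optimised structures have O4-C1 measuring 1.73 Å at the transition state and O4-C1 at 1.36 Å at the path's product end. For the bond to the carboxylate oxygen, they have H4-O2 of length 1.13 Å in the transition state and H4-O2 at 0.98 Å at the product end.

The bond to the ring nitrogen comes with a C1-N10 distance of 1.46 Å at the path's start and C1-N10 at 1.59 Å at the transition state.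

The forecast of 1.75 Å for C1-N10 is 0.16 Å longer than the calculated value.

The hydroxyl bond comes with O4-H4 at 0.98 Å at the reactant end and O4-H4 at 1.28 Å at the saddle point.

The guess of 1.15 Å for O4-H4 is 0.13 Å shorter than the calculated value. Electronic energies hold no zero-point energy, while a hydrogen moves in this step. A hydrogen bond that is not drawn joins a hydroxyl hydrogen of the substrate that stays on its atom to O9 at the start and at the transition state. At the end of this path the pyridine has left the carbon; a shallow tetrahedral adduct on the way is not ruled out at the reference level.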